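`FC(F)(F)[C:3](=[N+:5]=[N-:4])/[CH:1]=[N:2]/c1ccco1`

Let us stand at the board and begin with what the drawing offers. C3 is the diazo carbon: it carries the trifluoromethyl group, and it is joined to N5, which in turn is joined to N4. N5 has a formal positive charge and N4, the terminal nitrogen, a formal negative charge. The other neighbour of C3 is C1, a carbon with one hydrogen, and C1 is doubly bonded to N2. N2 is the imine nitrogen, and the furan ring is attached to it. So the chain runs from N4 through N5, C3 and C1 to N2, and both of its ends are nitrogen atoms.

We write the whole step on the board: `FC(F)(F)[C:3](=[N+:5]=[N-:4])/[CH:1]=[N:2]/c1ccco1>>FC(F)(F)[c:3]1[n:5][n:4][n:2](-c2ccco2)[cH:1]1`.

The step drawn here, read from left to right, is a ring closure of an alpha-diazoimine to a 1,2,3-triazole.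

On the right, the new ring has five atoms. Reading round it, we pass C3, N5, N4, N2 and C1. The trifluoromethyl group remains on C3 and the furan ring remains on N2. The two ends of the chain meet: N2-N4 forms, and this new bond closes the ring.

To follow the bonds along the path we need one measure, and bond orders are Wiberg bond orders in the IAO basis. In the drawing of the ring, C1-C3 rises to a double bond, and N2-C1 and C3-N5 each drop to a single bond.

Three things are open, and we take them as they come: the place of the transition state, the height of the climb, and the progress of the new bond. Now for the energies: here the level is B3LYP-D3(BJ)/def2-SVP in the gas phase, energies are told in electronic energy and a barrier is measured from the minimum at the reactant end of the path, save where something else is named. The path has a single stage.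

Where does the transition state lie? 40% of the stretch of the path in which the bonds change lies before the transition state.

How high is the climb to the transition state? In the calculation it comes out as a barrier of 7.9 kcal/mol at B3LYP-D3(BJ)/def2-SVP in the gas phase, in electronic energy, above the minimum at the reactant end of the path, beside a barrier of 9.7 kcal/mol at ωB97M-V/def2-TZVP//B3LYP-D3(BJ)/def2-SVP in the gas phase, in electronic energy, above the minimum at the reactant end of the path.

How far has N2-N4 come at the transition state? Early or late is judged here by the bond order: the forming bond has come 27% of its way at the transition state (early under 40%, late over 60%), which makes it early; the place on the way, in per cent of the stretch, is a second measure.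

We keep our eye on N2 and N4. 40% into the stretch of the path in which the bonds change, the electronic energy at B3LYP-D3(BJ)/def2-SVP in the gas phase stands at 7.9 kcal/mol above the minimum at the reactant end of the path; N2-N4 is 2.16 Å long (bond order 0.36).

Where in the stretch does N2-N4 stand at the middle of its change? N2-N4 has made half of its change by 64% of the stretch of the path in which the bonds change.

We return to N2 and N4. 76% into the stretch of the path in which the bonds change, the electronic energy at B3LYP-D3(BJ)/def2-SVP in the gas phase stands at 3.4 kcal/mol above the minimum at the reactant end of the path; N2-N4 is 1.72 Å long (bond order 0.81).

The path goes on beyond the point at 76% of that stretch: the energy there is still 16.1 kcal/mol above the minimum at the product end of the path. The calculation gives a reaction energy of -12.7 kcal/mol at B3LYP-D3(BJ)/def2-SVP in the gas phase, in electronic energy, between the minima at the two ends of the path.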